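In `C[S:1]C(F)(F)F.COc1ccc([C:4](=[O:7])[O:3][OH:9])cc1>>C[S@:1](C(F)(F)F)=[O:9].COc1ccc([C:4]([OH:7])=[O:3])cc1`, the bonds to be made are S1-O9 and H9-O7, and the bonds to be broken are O9-H9 and O9-O3.

The step drawn here, read from left to right, is an oxidation of a sulfide or thiophene at sulfur by a peracid.

What is the sulfide? It is `C[S:1]C(F)(F)F`, a molecule built around S1. That atom carries two single bonds to carbon, one to a methyl group and one to a trifluoromethyl group, and it bears no oxygen.

What is the peracid? It is `COc1ccc([C:4](=[O:7])[O:3][OH:9])cc1`. A benzene ring of six carbon atoms holds a methoxy group at one position and, at the position opposite, C4. That carbon has a double bond to O7 and a single bond to O3; O3 is joined to O9, and O9 carries H9. The chain C4, O3, O9, H9 is the reacting end of the molecule, with O7 attached at C4.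

Which atoms change partners? O9 parts from O3 and from H9, and it is bound to S1 in the new S1-O9 bond. H9 passes from O9 to O7, the oxygen drawn doubly bonded in the peracid. At the carbon, O3-C4 rises to a double bond, and C4-O7 drops to a single bond.

What is new in the products? `C[S@@:1](=[O:9])C(F)(F)F` has O9 on S1, drawn as a double bond, and S1 is drawn with a defined configuration. `COc1ccc([C:4](=[O:3])[OH:7])cc1` is the carboxylic acid: O3 is now the doubly bonded oxygen on C4, and O7 bears the former H9.

Electronic energies in the gas phase, barriers from the separated molecules; both levels on geometries from B3LYP-D3(BJ)/def2-SVP. This step's barrier reads 25.7 kcal/mol at M06-2X/def2-TZVP and 22.7 kcal/mol at ωB97M-V/def2-TZVP, a move by -3.0 kcal/mol. Among the 56 steps of its class computed alike the median move is -3.1 kcal/mol; between -3.6 kcal/mol and -2.9 kcal/mol lie eight of ten: this step lies inside that span. A next step of this class computed alike: its barrier at M06-2X/def2-TZVP plus the class's median, give or take 0.5 kcal/mol, is what to expect at ωB97M-V/def2-TZVP: it held in eight of ten or more of these steps. Held against this step: the sum, 22.6 kcal/mol, lies 0.1 kcal/mol from the barrier at ωB97M-V/def2-TZVP, 22.7 kcal/mol: inside the allowance.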